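Let us start with what stands on the board. The diene `FC(F)(F)[C:9]([CH:6]=[CH2:2])=[CH2:3]` carries a trifluoromethyl group on C9, one of its two inner carbons; the other inner carbon, C6, bears only hydrogen, and both ends, C2 and C3, are methylene ends. The alkene `C/[CH:4]=[CH:1]/C#N` has a cyano group on C1 and a methyl group on C4, on opposite sides of the double bond as drawn.

Now we read the product, `C[C@@H:4]1[CH2:3][C:9](C(F)(F)F)=[CH:6][CH2:2][C@H:1]1C#N`. C2-C1 forms and C3-C4 forms, so a ring closes. C6-C9 rises to a double bond. C2-C6 drops to a single bond, C9-C3 drops to a single bond, and C1-C4 drops to a single bond. The carbon with the cyano group is thus joined to the diene end next to C6, and the carbon with the methyl group to the end next to C9, where the trifluoromethyl group sits. At the saddle point the reacting atoms form a ring of six atoms, and its shape is endo.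

Before any energy goes on the board we fix the convention: barriers are counted from the separated molecules; unless something else is named they are given in electronic energy, in the gas phase, at B3LYP-D3(BJ)/def2-SVP. That is also the level at which the saddle point and the minima on both sides were optimised; every other level is a single point on those geometries.

What do we want to know? How high is the barrier at the geometry's own level? What does each of the other levels do to it? And what is the share of the dispersion term?

We take the dispersion term at the start: at B3LYP-D3(BJ)/def2-SVP, in electronic energy, the D3(BJ) dispersion term lowers the barrier, counted from the separated molecules, by 10.0 kcal/mol.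

Then we go through the remaining levels by name. Staying with the small basis set, set against B3LYP-D3(BJ)/def2-SVP, PBE0-D3(BJ)/def2-SVP//B3LYP-D3(BJ)/def2-SVP lowers the barrier, counted from the separated molecules, by 1.6 kcal/mol, both in electronic energy in the gas phase. Next in the row, set against B3LYP-D3(BJ)/def2-SVP, ωB97X-D/def2-SVP//B3LYP-D3(BJ)/def2-SVP raises the barrier, counted from the separated molecules, by 3.9 kcal/mol, both in electronic energy in the gas phase. Turning to the two levels with the other basis set, set against B3LYP-D3(BJ)/def2-SVP, M06-2X/def2-TZVP//B3LYP-D3(BJ)/def2-SVP raises the barrier, counted from the separated molecules, by 6.2 kcal/mol, both in electronic energy in the gas phase. For the remaining one, set against B3LYP-D3(BJ)/def2-SVP, ωB97M-V/def2-TZVP//B3LYP-D3(BJ)/def2-SVP raises the barrier, counted from the separated molecules, by 6.6 kcal/mol, both in electronic energy in the gas phase.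

With the shifts on the board we write the barriers themselves beside them: the barrier in electronic energy above the separated molecules in the gas phase, always with the saddle point and the minima on both sides as optimised at B3LYP-D3(BJ)/def2-SVP, comes to 14.2 kcal/mol at B3LYP-D3(BJ)/def2-SVP, 24.2 kcal/mol at B3LYP/def2-SVP, 20.3 kcal/mol at M06-2X/def2-TZVP, 12.6 kcal/mol at PBE0-D3(BJ)/def2-SVP, 20.8 kcal/mol at ωB97M-V/def2-TZVP and 18.1 kcal/mol at ωB97X-D/def2-SVP.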